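`C[N:4](C)[C:9](=O)[NH:2][C:3]#N`

Both reactions share one skeleton and one set of bond changes. A dimethylamino nitrogen, N4, is joined to a carbonyl carbon, C9, which is joined to N2, and N2 bears the cyano carbon C3. In each case N4-C3 forms, N2-C3 breaks and N4-C9 breaks, and the reacting atoms form a ring of four atoms at the transition state. The hydrogen member is `C[N:4](C)[C:9](=O)[NH:2][C:3]#N>>C[N:4](C)[C:3]#N.O=[C:9]=[NH:2]`, and the methyl member starts from `C[N:4](C)[C:9](=O)[N:2](C)[C:3]#N`. What is changed is the group on N2, an atom that itself gives up a bond in the step. What does this change do to the barrier, and where in the four-membered ring does it leave a mark?

For the energies, the level is ωB97M-V/def2-TZVP//B3LYP-D3(BJ)/def2-SVP in the gas phase and the energies are given in electronic energy, unless something else is named; a barrier is counted from the minimum at the reactant end of the path. According to the calculation, going from the hydrogen member to the methyl member lowers the barrier in electronic energy above the minimum at the reactant end of the path at ωB97M-V/def2-TZVP//B3LYP-D3(BJ)/def2-SVP in the gas phase by 1.1 kcal/mol, from 51.8 kcal/mol to 50.7 kcal/mol.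

The varied group stands on N2. The next bond to ask about is N2-C3. In the optimised structures, N2-C3 at the transition state of the hydrogen member, 1.80 Å, is shorter than that bond at the transition state of the methyl member, 1.90 Å. Within the hydrogen member, N2-C3 at the transition state of the hydrogen member, 1.80 Å, is longer than N4-C3, 1.48 Å. Within the methyl member, N4-C3 at the transition state of the methyl member, 1.46 Å, is shorter than N2-C3, 1.90 Å.

How far has each bond come? On definitions, the bond orders are of Wiberg's kind, in the IAO basis and the charges are IAO charges, at B3LYP-D3(BJ)/def2-SVP. For the hydrogen member, at the transition state of the hydrogen member, N2-C3 is further along than N4-C9, and N4-C3 is further along than N4-C9 at the transition state of the hydrogen member. For the methyl member, at the transition state of the methyl member, N2-C3 is further along than N4-C9, and at the transition state of the methyl member, N4-C9 is less advanced than N4-C3. As to the position along the path, the transition state of the hydrogen member is central, whereas the transition state of the methyl member is late.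

The charge on the substituted atom is the next point, and in the computed populations the charge on N2 at the transition state of the hydrogen member, -0.46 e, is more negative than that at the transition state of the methyl member, -0.32 e. For the remainder of the ring, the two members are about the same in the N4-C3 distance, the N4-C9 distance, the charge on C3, the charge on C9 and the charge on N4, all at the transition state.

Where does each step end? At the product side, the reaction energy in electronic energy between the minima at the two ends of the path at ωB97M-V/def2-TZVP//B3LYP-D3(BJ)/def2-SVP in the gas phase for the methyl member, 12.8 kcal/mol, is higher than that for the hydrogen member, 10.7 kcal/mol.

Which N2-C3 distance at the transition state goes with which barrier?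

In this pair the lower barrier in electronic energy above the minimum at the reactant end of the path at ωB97M-V/def2-TZVP//B3LYP-D3(BJ)/def2-SVP in the gas phase goes with the longer N2-C3 distance at the transition state.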